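In `[H]/N=[CH:1]\[C:2](N)=[CH:3]/C>>[H]/N=[C:1]1\[CH:2](N)[CH:3]1C`, the bonds to be made are C2-H1 and C1-C3, and the bond to be broken is C1-H1. In this step, as in every member of its class, a carbon-carbon bond forms, a carbon-hydrogen bond forms, a carbon-hydrogen bond breaks and a carbon-carbon double bond becomes a single bond; the members are steps that start from one molecule, all from a public data set and recomputed here. Of a structure only the changing bonds, and which of them have an atom in common, decide on membership; 9 non-hydrogen atoms is the largest member's size. The reactant is an open-chain molecule with no ring, in which an imine is joined directly to an alkene that carries an amino group. C1 is the imine carbon: it bears H1 and a double bond to a nitrogen that holds one hydrogen. C2 is the neighbour of C1 along the chain, attached to it by a single bond, and it bears an amino group and a double bond to C3. C3 bears one hydrogen and a methyl group. C1 and C3 are each bonded to C2 and have no bond to each other in the reactant. In the step, the C1-H1 bond breaks and the former H1 is attached to C2 through the new C2-H1 bond. The new C1-C3 bond joins the imine carbon to the methyl-bearing carbon, and C2-C3 drops to a single bond. At the saddle point the reacting atoms form a ring of four atoms. The product contains a new three-membered carbon ring of C1, C2 and C3, with C1 bearing the imine nitrogen outside the ring, C2 bearing the amino group and the former H1, and C3 bearing its hydrogen and the methyl group. On geometries from B3LYP-D3(BJ)/def2-SVP throughout: electronic energies in the gas phase, with barriers from the minimum at the reactant end of the path. This step's barrier reads 90.2 kcal/mol at M06-2X/def2-TZVP and 90.9 kcal/mol at ωB97M-V/def2-TZVP, a move by +0.7 kcal/mol. Of its class 53 steps are computed alike: for them that move has a median of -0.5 kcal/mol, and eight of ten lie between -2.0 kcal/mol and +0.8 kcal/mol: this step lies inside that span. In the median the class hardly moves, by -0.5 kcal/mol: what matters is the allowance; what carries over to a next step computed alike is the barrier at M06-2X/def2-TZVP plus the class's median, with an allowance of 1.5 kcal/mol, as an estimate of the barrier at ωB97M-V/def2-TZVP: the sum lay that near in eight of ten or more of the steps counted. 0.7 kcal/mol is this step's miss with nothing added, 1.2 kcal/mol its miss with the median added (90.2 kcal/mol gives 89.7 kcal/mol, against 90.9 kcal/mol at ωB97M-V/def2-TZVP); the second is within the allowance; for this one step adding the median widens the miss. This step is one of the 53 steps counted.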